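`CC[C:4]#[N+:9][O-:6].CC(=O)[C:8]#[CH:2]`

Start with the ring of five reacting atoms at the saddle point, C4, N9, O6, C2 and C8, in the step `CC[C:4]#[N+:9][O-:6].CC(=O)[C:8]#[CH:2]>>CC[c:4]1[n:9][o:6][cH:2][c:8]1C(C)=O`. As drawn, from left to right, this step is a 1,3-dipolar cycloaddition of a nitrile oxide to an alkyne.

Read the left side atom by atom with me. C4 carries the ethyl group and is triple-bonded to N9, which bears the positive charge. O6 sits on N9 and bears the negative charge. In the second molecule, C8 carries the acetyl group, and C2 is the other end of the triple bond, with its hydrogen. What has to happen? C4-C8 forms and O6-C2 forms. The product is a five-membered ring, drawn with the ethyl group on C4 and the acetyl group on C8.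

Keep two questions in mind. How high is the barrier to this step? And how far does that number differ from one level of theory to the next?

You need to know where the geometries come from. The saddle point and the minima on both sides were optimised at B3LYP-D3(BJ)/def2-SVP, and every other level you meet today is a single point on those structures. Here the level is B3LYP-D3(BJ)/def2-SVP in the gas phase, energies are told in electronic energy and a barrier is measured from the separated molecules, save where something else is named.

So, how high is the barrier? The calculation gives a 5.9 kcal/mol barrier above the separated molecules, in electronic energy at B3LYP-D3(BJ)/def2-SVP in the gas phase. And the step as a whole? It comes with a reaction energy that comes to -86.7 kcal/mol between the separate, relaxed molecules of the two sides, in electronic energy at B3LYP-D3(BJ)/def2-SVP in the gas phase.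

Now keep the structures and turn to the other levels, one by one. What is the barrier at the first of them? This single point gives a 9.3 kcal/mol barrier above the separated molecules, in electronic energy at M06-2X/6-31G(d)//B3LYP-D3(BJ)/def2-SVP in the gas phase. For the whole step you get a reaction energy that comes to -93.2 kcal/mol between the separate, relaxed molecules of the two sides, in electronic energy at M06-2X/6-31G(d)//B3LYP-D3(BJ)/def2-SVP in the gas phase. How large is the shift? Set against B3LYP-D3(BJ)/def2-SVP, M06-2X/6-31G(d)//B3LYP-D3(BJ)/def2-SVP raises the barrier, counted from the separated molecules, by 3.4 kcal/mol; both barriers are in electronic energy in the gas phase.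

The next single point differs from that one in its basis set alone. On the same structures you find an 11.2 kcal/mol barrier above the separated molecules, in electronic energy at M06-2X/6-311+G(d,p)//B3LYP-D3(BJ)/def2-SVP in the gas phase. The whole step stands at a reaction energy that comes to -85.8 kcal/mol between the separate, relaxed molecules of the two sides, in electronic energy at M06-2X/6-311+G(d,p)//B3LYP-D3(BJ)/def2-SVP in the gas phase. And the shift? Set against B3LYP-D3(BJ)/def2-SVP, M06-2X/6-311+G(d,p)//B3LYP-D3(BJ)/def2-SVP raises the barrier, counted from the separated molecules, by 5.3 kcal/mol; both barriers are in electronic energy in the gas phase.

The final single point has another functional and another basis set. What does your barrier come to now? This single point gives a 12.5 kcal/mol barrier above the separated molecules, in electronic energy at ωB97X-D/def2-TZVP//B3LYP-D3(BJ)/def2-SVP in the gas phase. For the whole step, you have a reaction energy that comes to -86.0 kcal/mol between the separate, relaxed molecules of the two sides, in electronic energy at ωB97X-D/def2-TZVP//B3LYP-D3(BJ)/def2-SVP in the gas phase. One shift remains to be told. Set against B3LYP-D3(BJ)/def2-SVP, ωB97X-D/def2-TZVP//B3LYP-D3(BJ)/def2-SVP raises the barrier, counted from the separated molecules, by 6.6 kcal/mol; both barriers are in electronic energy in the gas phase.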